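`C1CC1[C:4]1=[CH:2][CH:1]=[CH:6][C@@H:5]1[SiH3:9]`

The silyl group sits on C5, and the neighbouring ring carbon C4 carries the group that varies: cyclopropyl in `[SiH3:9][C@H:5]1[CH:6]=[CH:1][CH:2]=[C:4]1C1CC1`, fluoro in `F[C:4]1=[CH:2][CH:1]=[CH:6][C@H:5]1[SiH3:9]`. Each ring is five-membered, with two double bonds. The silicon atom Si9 moves from C5 to C4: Si9-C4 forms and Si9-C5 breaks in the same step. The varied group stands on an atom that receives a new bond, and in the product it shares C4 with the silyl group.

What should that change do to the barrier? The forecaster reasoned that a cyclopropyl group could stabilize whatever partial charge would build up at C4. It reasoned that this group could also turn away from the incoming silyl group. The forecaster expected fluorine to be forced onto a carbon becoming tetrahedral while bonding to silicon. It argued that the pull of fluorine would work against the electron density that silicon would have to deliver to C4. It concluded that the cyclopropyl member should have the lower barrier. The forecaster guessed a size for the gap as well.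

Energies are given in electronic energy at ωB97M-V/def2-TZVP//B3LYP-D3(BJ)/def2-SVP in the gas phase, unless something else is named, and a barrier is counted from the reactant at its lowest located minimum. The blind forecast that the cyclopropyl member would have the lower barrier holds: the barrier in electronic energy above the reactant at its lowest located minimum at ωB97M-V/def2-TZVP//B3LYP-D3(BJ)/def2-SVP in the gas phase for the cyclopropyl member, 13.5 kcal/mol, is lower than that for the fluoro member, 18.2 kcal/mol. As for the size, the blind forecast of 3.0 kcal/mol for the gap by which the cyclopropyl member would lie below the other, both barriers taken in electronic energy above the reactant at its lowest located minimum at ωB97M-V/def2-TZVP//B3LYP-D3(BJ)/def2-SVP in the gas phase, came out 1.7 kcal/mol too small, which counts as a hit.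

How large is the effect of the change at C4? In the calculation, the barrier in electronic energy above the reactant at its lowest located minimum at ωB97M-V/def2-TZVP//B3LYP-D3(BJ)/def2-SVP in the gas phase of the cyclopropyl member lies 4.7 kcal/mol below that of the fluoro member.

What does each transition state look like? By bond order is meant the Wiberg bond order in the IAO basis, by charge the IAO charge, at B3LYP-D3(BJ)/def2-SVP. The transition state is central in both members. The varied group stands on C4, and the bond to ask about next is Si9-C4, the one that forms there. The two members are about the same in the Si9-C4 distance, the charge on Si9 and the charge on C5, all at the transition state. The breaking bond, Si9-C5, comes next. Si9-C5 at the transition state of the cyclopropyl member, 2.16 Å, is shorter than that bond at the transition state of the fluoro member, 2.22 Å. Side by side inside one member, Si9-C4 at the transition state of the cyclopropyl member, 2.16 Å, and Si9-C5, 2.16 Å, are about the same. The fluoro member has its own pair: Si9-C5 at the transition state of the fluoro member, 2.22 Å, is longer than Si9-C4, 2.14 Å.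

What charge sits on the atom that carries the varied group? The charge on C4 at the transition state of the cyclopropyl member, -0.09 e, is more negative than that at the transition state of the fluoro member, 0.18 e.

Where does the step end? The reaction energy in electronic energy between the separate, relaxed molecules of the two sides at ωB97M-V/def2-TZVP//B3LYP-D3(BJ)/def2-SVP in the gas phase for the fluoro member, 8.4 kcal/mol, is higher than that for the cyclopropyl member, 3.7 kcal/mol.

One more pair of barriers comes from the method that gave the geometries. The barrier in electronic energy above the reactant at its lowest located minimum at B3LYP-D3(BJ)/def2-SVP in the gas phase for the fluoro member, 19.8 kcal/mol, is higher than that for the cyclopropyl member, 15.3 kcal/mol.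

Does the Si9-C5 distance at the transition state go along with the barrier in this pair?

In this pair the lower barrier in electronic energy above the reactant at its lowest located minimum at ωB97M-V/def2-TZVP//B3LYP-D3(BJ)/def2-SVP in the gas phase goes with the shorter Si9-C5 distance at the transition state.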